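Student: How high is the barrier for this rearrangement through the boat, and what does the transition state look like?

Tutor: Let us begin where a forecaster began who saw only the structures. On seeing `CCO[C:5]([CH2:3][CH2:4][CH:6]=[CH2:9])=[CH2:8]` go to `CCO[C:5](=[CH2:3])[CH2:8][CH2:9][CH:6]=[CH2:4]`, the forecaster thought of a degenerate shift in which the product would be the same molecule with its labels permuted. The drawn structures allow that reading: C4-C3 breaks, C9-C8 forms, and the plain structure `C=CCCC(=C)OCC` stands on both sides of the arrow.

The forecaster reasoned that the ethoxy group on C5 would sit at the middle of the three-carbon unit C3, C5, C8. It reasoned that such a placement should treat the two ends alike. The forecaster concluded that the two partial bonds should come out equal in length, and that the transition state should lie midway between the two sides.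

For the barrier, the forecaster pictured the two three-carbon units of the boat lying eclipsed over each other. It reasoned that this arrangement should cost energy against the alternative staggered shape. The forecaster thought that the ethoxy group would stabilise the transition state somewhat and would pull the ends closer, so it expected a barrier somewhat under that of the unsubstituted chain.

Now to what the calculation has. The reacting atoms form a ring of six atoms at the saddle point, in the boat shape, and the path has a single stage. The saddle point carries a single imaginary frequency of 513i cm-1. Within that mode, C9-C8 makes up 51% of the stretching of the two forming and breaking bonds in the imaginary mode, and C4-C3 makes up 49% of the stretching of the two forming and breaking bonds in the imaginary mode.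

Take the geometry bond by bond. The new bond ends as C9-C8 at 1.55 Å at the product end of the path. The optimised saddle point has C9-C8 at 2.17 Å at the transition state. On this distance, the forecast of 2.02 Å for C9-C8 was 0.15 Å too short, which counts as a hit.

The other bond starts as C4-C3 at 1.54 Å at the reactant end of the path. At the top of the path the structure shows C4-C3 at 2.12 Å at the transition state. The forecast of 2.02 Å for C4-C3 was 0.10 Å too short, which counts as a hit.

Next comes the question of how far the bonding has come at that point. A word on terms: by bond order is meant the Wiberg bond order in the IAO basis, by charge the IAO charge, at B3LYP-D3(BJ)/def2-SVP. The two partial bonds have a C9-C8 bond order of 0.43 at the transition state and a C4-C3 bond order of 0.47. The four bonds of the two three-carbon units can be read beside them: there is a C6-C4 bond order of 1.43 and a C3-C5 bond order of 1.36. Their counterparts show a C9-C6 bond order of 1.47 and a C5-C8 bond order of 1.40. Expressed as progress, C9-C8 has made 43% of its change in bond order, and C4-C3 has made 52% of its change in bond order. Over both, the two forming and breaking bonds have made 48% of their change in bond order on average. As to where the saddle point lies along the path, the blind forecast that the transition state would be central holds: the saddle point is central.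

That leaves the energies, and a convention for them: unless something else is named, an energy here is an electronic energy at B3LYP-D3(BJ)/def2-TZVP on geometries from B3LYP-D3(BJ)/def2-SVP in the gas phase, and a barrier is counted from the reactant at its lowest located minimum. Between the two ends of the arrow the calculation finds a reaction energy of 0.0 kcal/mol in electronic energy between the separate, relaxed molecules of the two sides at B3LYP-D3(BJ)/def2-TZVP//B3LYP-D3(BJ)/def2-SVP in the gas phase. The medium can be checked as well: going from the gas phase to the SMD (solvation model based on density) continuum model of acetonitrile at B3LYP-D3(BJ)/def2-SVP, in electronic energy, moves the barrier, counted from the reactant at its lowest located minimum, by 0.4 kcal/mol, which counts as about the same. Likewise, going from the gas phase to the SMD (solvation model based on density) continuum model of toluene at B3LYP-D3(BJ)/def2-SVP, in electronic energy, moves the barrier, counted from the reactant at its lowest located minimum, by 0.0 kcal/mol, which counts as about the same. Another functional yields a 42.1 kcal/mol barrier in electronic energy above the reactant at its lowest located minimum at PBE0-D3(BJ)/def2-TZVP//B3LYP-D3(BJ)/def2-SVP in the gas phase. A third one yields a 47.0 kcal/mol barrier in electronic energy above the reactant at its lowest located minimum at ωB97X-D/6-311+G(d,p)//B3LYP-D3(BJ)/def2-SVP in the gas phase. The climb you asked about comes out as a 40.2 kcal/mol barrier in electronic energy above the reactant at its lowest located minimum at B3LYP-D3(BJ)/def2-TZVP//B3LYP-D3(BJ)/def2-SVP in the gas phase. For this quantity, the blind forecast of 38.0 kcal/mol for the barrier in electronic energy above the reactant at its lowest located minimum at B3LYP-D3(BJ)/def2-TZVP//B3LYP-D3(BJ)/def2-SVP in the gas phase was 2.2 kcal/mol too low.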